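`[C:3]([c:6]1c([s:11][c:2]([C:4]([O:1]CC)=O)[c:8]1-[c:5]1[cH:10]ccc[c:7]1[OH:12])SC(C)C)#N`

A: This molecule joins a thiophene ring to a phenol ring, and the single bond C8-C5 links them. Here is the drawing: `[C:3]([c:6]1c([s:11][c:2]([C:4]([O:1]CC)=O)[c:8]1-[c:5]1[cH:10]ccc[c:7]1[OH:12])SC(C)C)#N`

B: What else hangs on the thiophene?

A: An isopropylthio group sits on the carbon between C6 and S11, and an ethyl chain sits on O1 of the ester. No bond forms or breaks, and start and end are drawn alike. The bond C8-C5 carries the motion. The motion is the passage of two linked aromatic rings through a common plane.

B: Which groups flank that bond?

A: Around C8-C5, C7 bears a hydroxy group, C10 bears a hydrogen, C2 bears an acyl carbon and C6 bears a cyano group.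

B: Where do the numbers come from?

A: OrbMol v2 (a neural network potential) gave geometries and energies.

B: The forecaster took every flanking position but C10 as filled and judged the start strongly twisted, though short of right angles, with the hydroxyl hydrogen reaching for the ester carbonyl oxygen and tugging the rings away from the perpendicular. The forecaster then saw this passage as the easier of the flat arrangements, with the small H10 meeting the bulky ester and the hydroxyl oxygen meeting the slim nitrile. The forecaster reasoned that the thiophene ring splayed its substituents outward, that the ester could present a thin edge to H10, and that the nitrile could lean away in the plane. Against that, the forecaster weighed the hydrogen bond that had to break, the conjugation the ester lost as it turned, and the contact of oxygen with nitrile, which remained a real clash. The forecaster gave the isopropylthio group and the ethyl chain no direct part. Adding the steric cost to the lost hydrogen bond, the forecaster arrived at a moderate barrier.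

A: Now the calculation. The twist about C8-C5 reads 2° at the saddle point, against about 60° in the first minimum and about 65° in the second minimum.

B: And the forecast start?

A: On the twist at the start the forecaster said 64°, which is about 4° too wide.

B: Who meets whom on the way through?

A: At the saddle point C2 faces C10 and C6 faces C7. Where C2 passes C10, C4···H10 closes to 2.14 Å in the transition structure. Where C6 passes C7, C3···O12 closes to 2.48 Å in the transition state. C4-C2 turns as well on the way. C8-C5 measures 1.50 Å in the transition state, against 1.48 Å in the first minimum and 1.48 Å in the second minimum.

B: What does the passage cost?

A: The scale is gas-phase electronic energy, from the starting form, save where noted. The calculation gives an 18.6 kcal/mol barrier in electronic energy. A single initial conformer lies behind the barrier. It also gives 19.7 kcal/mol as the free energy of activation at 298 K (low modes treated after Grimme).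

B: And the forecast barrier?

A: For the barrier in electronic energy the guess stood at 14.5 kcal/mol, 4.1 kcal/mol too low.

B: Where does the step end?

A: The end lies at 0.1 kcal/mol in electronic energy against the start, which counts as level. The free energy of the step at 298 K comes to 0.1 kcal/mol.

B: What stands behind the method?

A: The potential mimics ωB97M-V with def2-TZVPD.

B: And the other way past?

A: Only this passage was computed, not the one that brings C2 past C7.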